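`CC(C)[C:3](C)=[C:9]=O.FC(F)(F)[CH:7]=[O:1]`

The bonds to be made are two. C3-C7 forms between the substituted terminal carbon of `CC(C)[C:3](C)=[C:9]=O` and the carbonyl carbon of `FC(F)(F)[CH:7]=[O:1]`, and C9-O1 forms between the central carbon of that same cumulated chain and the carbonyl oxygen of the aldehyde. No bond is lost outright: C3-C9 drops to a single bond, and C7-O1 drops to a single bond. The substituents are spectators in the drawn structures. C3 carries a methyl group and an isopropyl group, C7 carries a hydrogen and the trifluoromethyl group, and C9 retains its doubly bonded oxygen. The product `CC(C)[C@]1(C)C(=O)O[C@@H]1C(F)(F)F` contains a four-membered ring of three carbons and one oxygen.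

What does it cost to reach the saddle point on the way to that ring? And how far does the figure quoted as "the barrier" depend on the way the energy of one and the same structure is evaluated? A convention is needed before any number can be given. Unless something else is named, an energy here is an electronic energy at ωB97M-V/def2-TZVP on geometries from B3LYP-D3(BJ)/def2-SVP in the gas phase, and a barrier is counted from the separated molecules. For this step the calculation arrives at a 20.2 kcal/mol barrier in electronic energy above the separated molecules at ωB97M-V/def2-TZVP//B3LYP-D3(BJ)/def2-SVP in the gas phase.

That figure belongs to one set of structures and one way of evaluating them, so the next question is what those structures yield when the evaluation is exchanged. Keeping the structures of the saddle point and of the minima on both sides as B3LYP-D3(BJ)/def2-SVP gave them, the barrier in electronic energy above the separated molecules in the gas phase is 18.1 kcal/mol at B3LYP-D3(BJ)/def2-SVP, 22.6 kcal/mol at B3LYP-D3(BJ)/def2-TZVP, 19.9 kcal/mol at M06-2X/6-311+G(d,p), 17.6 kcal/mol at M06-2X/6-31G(d) and 20.2 kcal/mol at ωB97M-V/def2-TZVP.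

Each entry can also be read as a shift against the starting point of the geometries. The comparison concerns energies at fixed structures alone, and it passes no judgement between the levels. In the first case, in electronic energy in the gas phase, the change from B3LYP-D3(BJ)/def2-SVP to B3LYP-D3(BJ)/def2-TZVP//B3LYP-D3(BJ)/def2-SVP raises the barrier, counted from the separated molecules, by 4.6 kcal/mol. In the second, in electronic energy in the gas phase, the change from B3LYP-D3(BJ)/def2-SVP to M06-2X/6-311+G(d,p)//B3LYP-D3(BJ)/def2-SVP raises the barrier, counted from the separated molecules, by 1.9 kcal/mol. In the third, in electronic energy in the gas phase, the change from B3LYP-D3(BJ)/def2-SVP to M06-2X/6-31G(d)//B3LYP-D3(BJ)/def2-SVP moves the barrier, counted from the separated molecules, by 0.4 kcal/mol, which counts as about the same.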